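What does the step `NO[C:2]([CH:9]=O)=[CH2:5]>>NO[CH:2]1[C:9](=O)[CH2:5]1` do to its atoms, how high is its barrier, and what is to be allowed for on a next step of its kind? The reactant `[CH2:5]=[C:2]([CH:9]=O)ON` carries two groups on C2: an aminooxy group, bonded through its oxygen, and a formyl group, with C9 as the formyl carbon and H9 as its hydrogen; C2 is also double-bonded to C5, a methylene end. The steps of one class all share one pattern of changing bonds between the same elements; in this step a carbon-carbon bond forms, a carbon-hydrogen bond forms, a carbon-hydrogen bond breaks and a carbon-carbon double bond becomes a single bond; the members are steps that start from one molecule, taken from a public data set and computed anew. The sorting looks at the changing bonds and at which of them share an atom, at nothing beyond in the molecule; the members hold up to 9 non-hydrogen atoms. The reactant is an open chain of three carbons, C5, C2 and C9, with C2 in the middle, the alkene at one end and the aldehyde at the other. The C9-H9 bond breaks and the C2-H9 bond forms, which carries the hydrogen from C9 to its neighbour C2. The C9-C5 bond forms between the formyl carbon and the methylene end, two atoms that are unbonded in the reactant, and C2-C5 drops to a single bond. The product `NO[CH:2]1[CH2:5][C:9]1=O` is a cyclopropanone, its new three-membered ring closed from C2, C5 and C9; C9 is now a ketone carbon bonded to both other ring atoms, and C2 bears the former H9 beside the aminooxy group. The geometries come from B3LYP-D3(BJ)/def2-SVP; the barriers, electronic energies in the gas phase, count from the minimum at the reactant end of the path. +0.6 kcal/mol: by so much this step's barrier moves from B3LYP/def2-SVP, 84.0 kcal/mol, to B3LYP-D3(BJ)/def2-SVP, 84.6 kcal/mol. Of its class 53 steps are computed alike: for them that move has a median of +0.1 kcal/mol, and eight of ten lie between -0.6 kcal/mol and +0.7 kcal/mol: this step lies inside that span. In the median the class hardly moves, by +0.1 kcal/mol: what matters is the allowance; take the barrier at B3LYP/def2-SVP of a next step computed alike and add the median of its class; the barrier at B3LYP-D3(BJ)/def2-SVP should lie within 0.7 kcal/mol of that: of the steps counted, eight of ten or more bear that out. With nothing added this step's barriers at B3LYP/def2-SVP and at B3LYP-D3(BJ)/def2-SVP lie 0.6 kcal/mol apart; once the median is added the distance is 0.5 kcal/mol (the sum: 84.1 kcal/mol): within the allowance. This step belongs to the 53 steps counted.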